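`C=[C:4]([CH:5]=O)/[C:3](O)=[CH:1]\O`

Four atoms carry the whole event: C1, C3, C4 and C5, which form a ring of four at the saddle point. In the reactant `C=[C:4]([CH:5]=O)/[C:3](O)=[CH:1]\O` the formyl carbon C5 is bonded to C4, and C4 is joined through C3 to the enol carbon C1. In the product `C=[C:4]=[C:3](O)[C@H:1](O)[CH:5]=O` the formyl group stands on C1. Read from the drawings, C1-C5 forms and C4-C5 breaks, C3-C4 rises to a double bond, and C3-C1 drops to a single bond. The methylene end keeps its double bond to C4, so an allene appears.

What has to be known before any energy is quoted? The convention: barriers are counted from the minimum at the reactant end of the path; unless something else is named they are given in electronic energy, in the gas phase, at B3LYP-D3(BJ)/def2-SVP. The saddle point and the minima on both sides of it were optimised at that level, and each other level is a single point on those structures.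

That leaves three questions. What does the dispersion term do to the barrier? How far does the number differ at each of the two other levels? How high is the barrier at each?

On the dispersion term, at B3LYP-D3(BJ)/def2-SVP, in electronic energy, the D3(BJ) dispersion term moves the barrier, counted from the minimum at the reactant end of the path, by 0.2 kcal/mol, which counts as about the same.

Next comes the change of level itself: going from B3LYP-D3(BJ)/def2-SVP to M06-2X/def2-TZVP//B3LYP-D3(BJ)/def2-SVP, in electronic energy in the gas phase, lowers the barrier, counted from the minimum at the reactant end of the path, by 2.8 kcal/mol. For the remaining level, going from B3LYP-D3(BJ)/def2-SVP to ωB97M-V/def2-TZVP//B3LYP-D3(BJ)/def2-SVP, in electronic energy in the gas phase, lowers the barrier, counted from the minimum at the reactant end of the path, by 2.2 kcal/mol.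

Now the heights, in the same order of levels: keeping the structures of the saddle point and of the minima on both sides as B3LYP-D3(BJ)/def2-SVP gave them, the barrier in electronic energy above the minimum at the reactant end of the path in the gas phase is 73.3 kcal/mol at B3LYP-D3(BJ)/def2-SVP, 73.0 kcal/mol at B3LYP/def2-SVP, 70.5 kcal/mol at M06-2X/def2-TZVP and 71.0 kcal/mol at ωB97M-V/def2-TZVP.

One thing is still open: where does the product end of the path lie relative to the reactant end? At the geometry's own level the answer is a 20.5 kcal/mol reaction energy in electronic energy between the minima at the two ends of the path at B3LYP-D3(BJ)/def2-SVP in the gas phase. With the dispersion term left out the computed value is a 19.7 kcal/mol reaction energy in electronic energy between the minima at the two ends of the path at B3LYP/def2-SVP//B3LYP-D3(BJ)/def2-SVP in the gas phase. The third level returns a 16.5 kcal/mol reaction energy in electronic energy between the minima at the two ends of the path at M06-2X/def2-TZVP//B3LYP-D3(BJ)/def2-SVP in the gas phase. The fourth yields a 16.3 kcal/mol reaction energy in electronic energy between the minima at the two ends of the path at ωB97M-V/def2-TZVP//B3LYP-D3(BJ)/def2-SVP in the gas phase.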